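Bonds to make and break, by atom label, starting from the drawing: `C[C:5](C)=[S+:4][O-:8].Fc1cc(F)cc([C:7]#[CH:9])c1>>C[C:5]1(C)[S:4][O:8][CH:9]=[C:7]1c1cc(F)cc(F)c1`.

As drawn, from left to right, this step is a 1,3-dipolar cycloaddition of a sulfine (a thiocarbonyl oxide) to an alkyne.

Two bonds form, C5-C7 and O8-C9. On the left, `C[C:5](C)=[S+:4][O-:8]` is the sulfine: C5 is a carbon with two methyl groups on it, double-bonded to S4, and the formal charges are plus on S4 and minus on O8. Its partner `[CH:9]#[C:7]c1cc(F)cc(F)c1` is a terminal alkyne, with C7 triple-bonded to C9. C7 carries the aryl ring, a phenyl with fluorine at both meta positions, and C9 carries one hydrogen. The orientation as drawn: C5 bonds to the aryl-bearing carbon C7, and O8 bonds to the hydrogen-bearing end C9. On the right stands `C[C:5]1(C)[S:4][O:8][CH:9]=[C:7]1c1cc(F)cc(F)c1`, a single neutral molecule. Its five-membered ring is made of C5, S4, O8, C9 and C7. As drawn, no sigma bond is lost. What gives way is multiple bonding: C5-S4 drops to a single bond, and C7-C9 drops to a double bond. C5 now has four single bonds, and the two methyl groups are on a ring carbon. The formal charges are gone from S4 and O8 on the product side. C7 and C9 are now the alkene carbons of the ring, with the aryl ring on C7.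

Geometries, harmonic frequencies and energies are all computed at B3LYP-D3(BJ)/def2-SVP in the gas phase; throughout this class two molecules become one; a reaction energy here is the product side's energy less the reactant side's, taken between the separate, relaxed molecules of the two sides; free energies are for ideal gases at 298.15 K, each species at 1 atm. The electronic reaction energy of this step, -57.4 kcal/mol, becomes -39.6 kcal/mol in free energy: the correction amounts to +17.8 kcal/mol. Two molecules end as one, so free motion has turned into vibration: the entropy term alone comes to +14.4 kcal/mol; zero-point energy and thermal enthalpy make up the other +3.4 kcal/mol of the correction. Leaving the class aside and counting all 22,021 computed steps in which two molecules become one, none larger than 28 non-hydrogen atoms, the corrections have their median at +18.1 kcal/mol; +16.1 kcal/mol to +19.7 kcal/mol holds four in five; so a step of no known class is estimated by its electronic reaction energy plus 18.1 kcal/mol, with 2.0 kcal/mol as the margin. That count is mostly of cycloadditions, though, and a whole class of any kind can lie outside its margin, often at about 15 kcal/mol. Set apart as this class, 679 counted steps show a median correction of +17.8 kcal/mol, with +16.3 kcal/mol to +19.2 kcal/mol for four in five; the step told here stands inside that range. On a further step of the class the estimate of the reaction energy in free energy is its electronic reaction energy plus 17.8 kcal/mol, give or take 1.5 kcal/mol, as far as that range reaches from the median; a margin here is on the correction alone, not on the reaction energy's own accuracy. This step by the coarser rule: -39.3 kcal/mol, against -39.6 kcal/mol from the calculation, a gap of 0.3 kcal/mol, inside that rule's margin of 2.0 kcal/mol. The class's rule on this step: -57.4 kcal/mol plus 17.8 kcal/mol gives -39.6 kcal/mol, which is the computed value to the tenth; of the two the class's rule lands nearer. A basis as small as def2-SVP describes oxidised sulfur poorly. B3LYP-D3(BJ)/def2-SVP puts this step's electronic reaction energy too low: on the same geometries ωB97M-V/def2-TZVP gives -45.9 kcal/mol.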